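In `COC[C:6]1=[C:2](c2ccccc2)[O:8][C:5](=[O:9])[C:1]1=[O:7]>>COC[C:6]([C:2](c1ccccc1)=[O:8])=[C:1]=[O:7].[C-:5]#[O+:9]` no bond has to be made, and two have to be broken: O8-C5 breaks, and C5-C1 breaks. The step drawn here, read from left to right, is a loss of carbon monoxide from a furan-2,3-dione to an alpha-oxoketene.

The reactant `COC[C:6]1=[C:2](c2ccccc2)[O:8][C:5](=[O:9])[C:1]1=[O:7]` contains a five-membered ring of C6, C2, O8, C5 and C1, with O8 as its one ring oxygen. C6 and C2 are joined by the ring's carbon-carbon double bond; C6 carries a methoxymethyl group and C2 a phenyl group. C5 and C1 are neighbouring carbonyl carbons, C5 bearing O9 and C1 bearing O7. C5 is bonded to three atoms, O8, O9 and C1, and two of these links are the bonds that break. C5 leaves the ring with O9 as `[C-:5]#[O+:9]`, drawn with a negative formal charge on C5 and a positive one on O9, and C5-O9 rises to a triple bond. The other product, `COC[C:6](=[C:1]=[O:7])[C:2](=[O:8])c1ccccc1`, is an open chain. O8, bonded to C2 and C5 in the ring, keeps C2 as its one partner, and O8-C2 rises to a double bond, which makes C2 a ketone carbon attached to the phenyl group. C6-C2 drops to a single bond. C1-C6 rises to a double bond. C1 then carries two double bonds, one to C6 and one to O7, and these make up the ketene unit of the product.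

All barriers rest on electronic energies from B3LYP-D3(BJ)/def2-SVP; a barrier is counted from the reactant at its lowest located minimum; the structures are the gas-phase ones throughout, and a solvent model is laid on them in single-point calculations. For this step a barrier of 33.7 kcal/mol in the gas phase stands beside one of 35.3 kcal/mol in a conductor-like polarizable continuum model of toluene: the change of medium shifts the barrier by +1.6 kcal/mol. Among the steps counted for the class, 368 in all, the shifts centre on a median of +1.7 kcal/mol, with eight of ten inside +0.9 kcal/mol to +2.0 kcal/mol; this step, itself counted, lies within that span. Where a further step of this class comes in, the barrier in the conductor-like model of toluene is estimated as the one in the gas phase plus 1.7 kcal/mol; the margin that goes with the estimate is 0.8 kcal/mol (so far does the span reach from its median); that margin is on the change of medium alone. Carried out on this step, the rule gives 33.7 kcal/mol plus 1.7 kcal/mol, that is 35.4 kcal/mol; the calculation in the conductor-like model of toluene gives 35.3 kcal/mol; the two lie 0.1 kcal/mol apart, inside the margin; with nothing added the gap would be 1.6 kcal/mol.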